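What does the barrier of this step come to with two kinds of calculation, and what do I allow for on a next step like it?

Start with the groups at the reacting atoms in the drawing, `O=C1CC[N+:3](=[CH2:2])[N-:7]1.COB(OC)[CH:1]=[CH2:8]>>COB(OC)[C@H:1]1[CH2:2][N:3]2CCC(=O)[N:7]2[CH2:8]1`: a dimethoxyboryl group sits on C1 of the alkene, and C8, the other alkene carbon, is a methylene end. As drawn, from left to right, this step is a 1,3-dipolar cycloaddition of an azomethine imine to an alkene.

The dipole is a five-membered ring that holds a carbonyl group, two ring methylene groups and two adjacent nitrogens. N3 carries the positive charge and a double bond out of the ring to the methylene carbon C2. N7 carries the negative charge and stands next to the carbonyl carbon. Two bonds form: C2-C1 joins the methylene carbon of the dipole to the boron-bearing alkene carbon, and N7-C8 joins the anionic nitrogen to the methylene end of the alkene. C2-N3 drops to a single bond, and C1-C8 drops to a single bond. The new ring in the product is five-membered and shares both nitrogens with the old ring. C1 now bears the dimethoxyboryl group, one hydrogen, C2 and C8, and both nitrogens are neutral.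

Counted from the separated molecules: electronic energies, gas phase, geometries from B3LYP-D3(BJ)/def2-SVP throughout. This step's numbers are for its exo transition state. The barrier of this step: 2.2 kcal/mol at B3LYP-D3(BJ)/def2-SVP; 7.0 kcal/mol at B3LYP-D3(BJ)/def2-TZVP; the move, +4.8 kcal/mol. In its class, 97 steps computed alike, the same change comes to +4.2 kcal/mol in the median and to between +3.5 kcal/mol and +5.0 kcal/mol in eight of ten: this step lies inside that span. The barrier at B3LYP-D3(BJ)/def2-TZVP of a next step computed alike is estimated by its barrier at B3LYP-D3(BJ)/def2-SVP with the class's median added, give or take 0.8 kcal/mol: of the steps counted, eight of ten or more bear that out. Taken as it is, this step's barrier at B3LYP-D3(BJ)/def2-SVP misses the one at B3LYP-D3(BJ)/def2-TZVP by 4.8 kcal/mol; adding the median gives 6.4 kcal/mol and leaves 0.6 kcal/mol: within the allowance. This step does not belong to the 97 steps counted.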